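How high is the barrier of this step, and how far does that figure depend on the kind of calculation behind it?

Start with what stands at the reacting atoms in `[CH:1]#[N+:5][O-:4].N#CC[N:9]=[CH2:8]>>N#CC[N:9]1[CH:1]=[N:5][O:4][CH2:8]1`. The step drawn here, read from left to right, is a 1,3-dipolar cycloaddition of a nitrile oxide to an imine.

Take the two molecules on the left in turn. The nitrile oxide `[CH:1]#[N+:5][O-:4]` is a chain of three heavy atoms: C1 carries one hydrogen and has a triple bond to N5, N5 carries a formal positive charge, and O4 at the other end carries a formal negative charge. C1 has no substituent beyond that hydrogen. The imine `[CH2:8]=[N:9]CC#N` has a methylene end, C8, with two hydrogens and a double bond to N9. N9 carries a cyanomethyl group, a methylene carbon that holds a cyano group. That cyano group stands one carbon away from N9, takes no part in the bond changes, and is drawn unchanged on both sides of the arrow.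

Now the bonds. Two bonds form, each joining an end of the nitrile oxide to an end of the imine: C1-N9 forms between the nitrile carbon and the imine nitrogen, and O4-C8 forms between the oxygen and the methylene end. N9-C8 drops to a single bond. C1-N5, drawn triple on the left, is drawn double on the right.

The product `N#CC[N:9]1[CH:1]=[N:5][O:4][CH2:8]1` holds one new ring of five atoms, closed by those two new bonds. In it C1 still bears its hydrogen, C8 its two hydrogens and N9 the cyanomethyl group, and the formal charges on N5 and O4 are gone.

Both barriers are electronic energies in the gas phase, counted from the separated molecules, on geometries from B3LYP-D3(BJ)/def2-SVP. From B3LYP-D3(BJ)/def2-SVP to ωB97M-V/def2-TZVP this step's barrier goes from 8.4 kcal/mol to 12.2 kcal/mol: by +3.8 kcal/mol. Of its class 57 steps are computed alike: for them that move has a median of +4.3 kcal/mol, and eight of ten lie between +3.4 kcal/mol and +5.4 kcal/mol: this step lies inside that span. For a next step of this class computed alike: add the class's median to the barrier at B3LYP-D3(BJ)/def2-SVP and allow for 1.1 kcal/mol: in eight of ten or more of these steps the sum lay that near the barrier at ωB97M-V/def2-TZVP. On this step itself 8.4 kcal/mol with the median added gives 12.7 kcal/mol, 0.5 kcal/mol from the 12.2 kcal/mol at ωB97M-V/def2-TZVP: within that allowance; taken as it is, the barrier at B3LYP-D3(BJ)/def2-SVP misses that at ωB97M-V/def2-TZVP by 3.8 kcal/mol; this step is one of the 57 steps counted.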